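`C[C:6](C)=[N+:9]=[N-:1].C[C:7](C)=[CH:8]C1CC1>>C[C:6]1(C)[N:9]=[N:1][C@@H:8](C2CC2)[C:7]1(C)C`

`C[C:6](C)=[N+:9]=[N-:1].COC[CH:8]=[C:7](C)C>>COC[C@H:8]1[N:1]=[N:9][C:6](C)(C)[C:7]1(C)C`

As drawn, from left to right, either reaction is a 1,3-dipolar cycloaddition of a diazo compound to an alkene.

Both the cyclopropyl member and the methoxymethyl member start from the same diazo compound, in which C6 carries two methyl groups and is double-bonded to N9, the central nitrogen, with N1 at the terminal position; N9 bears the formal positive charge and N1 the formal negative charge. The alkene partner is also built alike up to one position: C7 carries two methyl groups and is double-bonded to C8, which carries one hydrogen. In both reactions two bonds form, C6-C7 and N1-C8, and these close a ring. C7-C8 drops to a single bond, and C6-N9 drops to a single bond. The one group that is changed stands on C8, an atom that receives a new bond, N1-C8. In the cyclopropyl member C8 bears a three-membered carbon ring, joined through one of its ring carbons. In the methoxymethyl member C8 bears a methylene carbon, and that carbon carries a methoxy group, which places the oxygen two bonds away from C8. Each product is a five-membered ring of C6, N9, N1, C8 and C7, with a double bond between N9 and N1, two methyl groups on each of C6 and C7, and the cyclopropyl or methoxymethyl group on C8, beside one hydrogen.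

The numbers compared are electronic energies in the gas phase; gaps of 1.0 kcal/mol or less are left uncalled; the zero of both barriers is the separated molecules; both levels use one set of geometries, optimised at B3LYP-D3(BJ)/def2-SVP. For the cyclopropyl member the barrier at B3LYP-D3(BJ)/def2-SVP is 14.7 kcal/mol, for the methoxymethyl member it is 10.7 kcal/mol; the gap is 4.0 kcal/mol, and the lower barrier is the methoxymethyl member's. The barriers at ωB97M-V/def2-TZVP are 17.9 kcal/mol for the cyclopropyl member and 15.2 kcal/mol for the methoxymethyl member; the gap is 2.7 kcal/mol, and the lower barrier is the methoxymethyl member's. Between B3LYP-D3(BJ)/def2-SVP and ωB97M-V/def2-TZVP the two barriers move by +3.2 kcal/mol (the cyclopropyl member) and +4.5 kcal/mol (the methoxymethyl member); taken as the methoxymethyl member's barrier less the cyclopropyl member's, the gap is -4.0 kcal/mol at B3LYP-D3(BJ)/def2-SVP and -2.7 kcal/mol at ωB97M-V/def2-TZVP, a move of 1.3 kcal/mol. For the 144 pairs counted in this class, which 164 reactions make up, a single barrier moves by a median of 3.6 kcal/mol, the gap of a pair by a median of 0.4 kcal/mol, signs left aside; eight of ten gaps stay within 0.7 kcal/mol; taken over the 120 pairs whose gap is called at B3LYP-D3(BJ)/def2-SVP: the same order at ωB97M-V/def2-TZVP in 115, the other order in none, too close to call in 5; the class's count takes in this pair too. If a further pair of this class is in question, the gap at B3LYP-D3(BJ)/def2-SVP carries over to ωB97M-V/def2-TZVP as it is, within 0.7 kcal/mol in eight cases of ten; a barrier by itself moves by 3.6 kcal/mol in the median, at least twice as far as a gap (0.4 kcal/mol); none of these numbers says how accurate either level is. This pair's own move of the gap, 1.3 kcal/mol, lies beyond the 0.7 kcal/mol that covers eight cases of ten; the pair's order holds: the methoxymethyl member has the lower barrier at B3LYP-D3(BJ)/def2-SVP and at ωB97M-V/def2-TZVP.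

How often such an estimate holds was counted on some computed cases of the class; for further cases it may hold less often.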